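In `[CH3:7][OH:6].CC(C)C/[CH:9]=[N:8]/C>>[CH2:7]=[O:6].CC(C)C[CH2:9][NH:8]C`, the bonds to be made are H7-C9 and H6-N8, and those to be broken are H7-C7 and O6-H6. The step drawn here, read from left to right, is an uncatalysed transfer of two hydrogens from an alcohol to an imine. On the left stand methanol, `[CH3:7][OH:6]`, and an imine, `C/[N:8]=[CH:9]/CC(C)C`. In methanol, C7 bears H7 and two further hydrogens, and O6 bears H6. In the imine, C9 bears one hydrogen and an isobutyl group, and N8 bears a methyl group. On the right stand formaldehyde, `[CH2:7]=[O:6]`, and an amine, `C[NH:8][CH2:9]CC(C)C`. H7 passes from C7 to C9, and H6 passes from O6 to N8. C7-O6 rises to a double bond, and C9-N8 drops to a single bond. In formaldehyde, C7 bears two hydrogens and O6 bears none. In the amine, C9 is a methylene carbon between N8 and the isobutyl group, and N8 bears the former H6 and the methyl group. Each reaction energy is taken between the separate, relaxed molecules of the two sides; both levels are run on one set of geometries, from B3LYP-D3(BJ)/def2-SVP; electronic energies in the gas phase are used throughout. From B3LYP-D3(BJ)/def2-SVP to B3LYP-D3(BJ)/def2-TZVP this step's reaction energy goes from -0.4 kcal/mol to 2.7 kcal/mol; that is a shift of +3.1 kcal/mol; the two levels give the reaction energy opposite signs. Among the 168 steps counted for this class, the median shift is +2.1 kcal/mol, with eight of ten between +1.2 kcal/mol and +3.2 kcal/mol; this step is among those counted and lies inside that span. For a further step in this class, add 2.1 kcal/mol to its reaction energy at B3LYP-D3(BJ)/def2-SVP to estimate the one at B3LYP-D3(BJ)/def2-TZVP, allowing 1.1 kcal/mol, as far as that span reaches from the median; it is the shift's spread that the margin measures: how near either level comes to the true value is another matter. Worked on this step, -0.4 kcal/mol plus 2.1 kcal/mol makes 1.7 kcal/mol; at B3LYP-D3(BJ)/def2-TZVP the calculation gives 2.7 kcal/mol; the difference, 1.0 kcal/mol, is inside the margin.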